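What sits on and next to the reacting atoms of `C/[C:4](=[N:6]\O)[CH2:5][C:9](=O)O>>C[C:4]([N:6](O)[C:9](=O)O)=[CH2:5]`? C4 is the carbon of an oxime: it carries a methyl group, it is joined to C5, and it is double-bonded to N6, which bears a hydroxyl group. C5 is a methylene carbon with two hydrogens, standing between C4 and C9. C9 is the carbon of a carboxylic acid group, with its carbonyl oxygen and its hydroxyl group. Both structures are neutral, and neither holds a ring as drawn.

Steps of two public data sets, computed anew, with the same pattern of forming, breaking and order-changing bonds between the same elements make up its class.

Which bonds change, and between which atoms? Four bonds change, all among C4, C5, C9 and N6, and none of them is a bond to hydrogen. C5-C9 breaks and C9-N6 forms. C5-C4 rises to a double bond, and C4-N6 drops to a single bond.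

Where does C9 pass from and to? C5 and N6 are the two neighbours of C4 that take part, so C9 passes from one of them to the other, across C4. The carbonyl oxygen and the hydroxyl group on C9 stay with it. At the saddle point the reacting atoms C4, C5, C9 and N6 form a ring of four atoms.

What does the product hold that the reactant lacks? It is an alkene with C5 as its methylene end. N6 now bears the carboxylic acid group beside its own hydroxyl group, and it has three single bonds.

Both barriers are electronic energies in the gas phase, counted from the minimum at the reactant end of the path, on geometries from B3LYP-D3(BJ)/def2-SVP. This step's barrier reads 59.7 kcal/mol at B3LYP/def2-SVP and 59.5 kcal/mol at B3LYP-D3(BJ)/def2-SVP, a move by -0.2 kcal/mol. Over 282 steps of the class, computed alike, that change has a median of -0.1 kcal/mol; its middle eight tenths run from -0.8 kcal/mol to +0.5 kcal/mol: this step lies inside that span. A small median move, -0.1 kcal/mol: what counts on a next step of this class computed alike is the allowance, 0.7 kcal/mol around the barrier at B3LYP/def2-SVP with the median added: it held in eight of ten or more of these steps. For this step too the sum came within the allowance: 59.6 kcal/mol, 0.1 kcal/mol from its barrier at B3LYP-D3(BJ)/def2-SVP; without the median added the miss is 0.2 kcal/mol; this step is itself among the 282 steps counted.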